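Question: for the step below, how high is the barrier, how long are the changing bonds at the transition state, and what does that transition state look like?

The forecaster could see the structures, the bonds that change, the level of theory and the medium, and it could see no number of the calculation. The step as drawn is `COC(=O)[CH2:3][C:2](C)(C)[Se@:6](C)=[O:5]>>COC(=O)[CH:3]=[C:2](C)C.C[Se:6][OH:5]`. As drawn, from left to right, this step is a selenoxide syn elimination. In the reactant, C2 bears two methyl groups and Se6, C3 bears the ester group and H3, and Se6 bears a methyl group and O5. H3-O5 forms, H3-C3 and C2-Se6 break, C3-C2 rises to a double bond, and Se6-O5 drops to a single bond. The ester group stays on C3 and both methyl groups stay on C2. The selenium product is `C[Se:6][OH:5]`, in which O5 stands between Se6 and H3.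

The forecaster reasoned that O5 would pull H3 across while C2-Se6 would break in one cyclic event. It expected no discrete carbanion on the way. It reasoned that bond making and bond breaking should be well synchronised. The forecaster argued that the ester group on C3 should make H3 noticeably acidic and should stabilise negative charge developing at C3. The two methyl groups on C2 should ease the loss of selenium. The forming double bond should also be conjugated with the ester carbonyl. The forecaster concluded that these effects should bring the barrier below that of a plain alkyl selenoxide, and it guessed one value for that barrier. The forecaster expected a stretched C2-Se6 bond at the transition state, since it thought cleavage of this weak bond would drive the step. The hydrogen transfer was thought to trail slightly. H3 should stand roughly midway between C3 and O5. The forecaster concluded from these two expectations that the transition state would be central.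

Now for the calculation, bond by bond. The optimised reactant has C2-Se6 at 2.07 Å at the reactant end of the path and H3-C3 at 1.12 Å. How long is the carbon-selenium bond at the saddle point? The calculation places C2-Se6 at 2.33 Å at the transition state. The forecast of 2.50 Å for C2-Se6 turned out 0.17 Å too long.

And the two bonds to H3? The optimised saddle point has H3-C3 at 1.36 Å and H3-O5 at 1.26 Å. The forecast of 1.25 Å for H3-O5 turned out 0.01 Å too short, which counts as a hit. The new bond then settles, with H3-O5 at 0.97 Å at the product end of the path.

What does the electron count say about the look of this saddle point? By bond order is meant the Wiberg bond order in the IAO basis, by charge the IAO charge, at B3LYP-D3(BJ)/def2-SVP. The selenium-oxygen pair comes next. The pair begins with a charge of 1.03 e on Se6 at the reactant end of the path and a charge of -0.87 e on O5. In the calculation it goes on to a charge of 0.78 e on Se6 at the transition state and a charge of -0.72 e on O5.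

The bonds to hydrogen carry a bond order of 0.42 for H3-O5 and a bond order of 0.45 for H3-C3. The carbon framework carries a bond order of 0.56 for C2-Se6 and a bond order of 1.18 for C3-C2. Set side by side, the bond order of H3-C3 at the transition state, 0.45, is smaller than that of C2-Se6, 0.56.

How far has each bond come? H3-O5 has covered 47% of the way to its product bond order at the transition state, and H3-C3 has covered 49% of the way to its product bond order. C2-Se6 has covered 29% of the way to its product bond order. H3-O5 is further along than C2-Se6 at the transition state. The forecaster's guess that the hydrogen transfer would trail slightly does not hold. Along the path H3-C3 and H3-O5 change together, and along the path the bonds change in one stage. The three forming and breaking bonds have made 41% of their change in bond order on average at the transition state. The blind forecast that the transition state would be central holds: this is a central transition state.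

What remains is the energy of the step. Unless something else is named, an energy here is an electronic energy at ωB97M-V/def2-TZVP on geometries from B3LYP-D3(BJ)/def2-SVP in the gas phase and a barrier is counted from the reactant at its lowest located minimum. For the step as a whole the calculation yields a reaction energy of -0.4 kcal/mol in electronic energy between the separate, relaxed molecules of the two sides at ωB97M-V/def2-TZVP//B3LYP-D3(BJ)/def2-SVP in the gas phase. To reach the transition state the reactant needs a 17.0 kcal/mol barrier in electronic energy above the reactant at its lowest located minimum at ωB97M-V/def2-TZVP//B3LYP-D3(BJ)/def2-SVP in the gas phase. The blind forecast of 17.0 kcal/mol for the barrier in electronic energy above the reactant at its lowest located minimum at ωB97M-V/def2-TZVP//B3LYP-D3(BJ)/def2-SVP in the gas phase turned out exactly right, which counts as a hit.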